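Which bonds have to be made and broken, label by label, in `O=c1o[cH:7][c:4](C(F)(F)F)[cH:6][cH:2]1.C[C:3]#[C:5]C>>C[C:3]1=[C:5](C)[C@@H:7]2OC(=O)[C@H:2]1[CH:6]=[C:4]2C(F)(F)F`?

The step drawn here, read from left to right, is a Diels-Alder reaction of a 2-pyrone with an alkyne.

What is new on the product side? Two bonds form, C2-C3 and C7-C5. Each joins a carbon of the pyrone to a carbon of the alkyne.

What is gone? No pair of bonded atoms comes apart, and the change in the remaining bonds is one of bond type. With the pyrone drawn in alternating single and double bonds, C2-C6 and C4-C7 are double. Each of them drops to a single bond. C6-C4 is single on that side and rises to a double bond. C3-C5 is the triple bond of the alkyne, and on the product side it is a double bond.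

What are the two molecules on the left? The pyrone is a six-membered ring of five carbons and one oxygen, with a carbonyl oxygen on one ring carbon. The alkyne has four carbons in a chain, its triple bond in the middle.

What sits at the reacting atoms? C2 carries a hydrogen and is bonded to the carbonyl carbon. C7 carries a hydrogen and is bonded to the ring oxygen. C3 and C5 each carry a methyl group. The trifluoromethyl group stands on C4, next to C7.

What is the molecule on the right? It is a single bridged molecule with C2 and C7 as its bridgeheads, each with four neighbours. Three two-atom bridges link them: C3 and C5, C6 and C4, and the carbonyl carbon with the ring oxygen.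

A reaction energy is the difference between the separate, relaxed molecules of the two sides; the geometries come from B3LYP-D3(BJ)/def2-SVP and stay the same at both levels; electronic energies in the gas phase are used throughout.

From B3LYP-D3(BJ)/def2-SVP to B3LYP-D3(BJ)/def2-TZVP this step's reaction energy goes from -36.8 kcal/mol to -30.3 kcal/mol; that is a shift of +6.5 kcal/mol.

For this class (389 counted steps), the shift has a median of +7.0 kcal/mol, eight of ten from +6.3 kcal/mol to +8.0 kcal/mol; among those counted, this step lies inside that span.

With a further step of this class in hand, the class's rule gives its reaction energy at B3LYP-D3(BJ)/def2-TZVP as the one at B3LYP-D3(BJ)/def2-SVP plus 7.0 kcal/mol, with a margin of 1.0 kcal/mol, as far as that span reaches from the median; the margin is on the shift between the two levels alone, not on how accurate either level is.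

For this step the rule yields -36.8 kcal/mol plus 7.0 kcal/mol, that is -29.8 kcal/mol, against -30.3 kcal/mol at B3LYP-D3(BJ)/def2-TZVP, 0.5 kcal/mol away, inside the margin. This step's reaction energy is better taken from ωB97M-V/def2-TZVP, which on the same geometries gives -39.1 kcal/mol.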